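`CO[C:3]1([NH:6]C)[O:5][CH:9]1O`

Read from left to right, the structures place a methoxy group and a methylamino group on one carbon, C3, and a hydroxy group and a hydrogen on its neighbour, C9: `CO[C:3]1([NH:6]C)[O:5][CH:9]1O>>CO[C:3](=[O:5])[CH:9](O)[NH:6]C`. What changes in this step is this: a carbon-nitrogen bond forms, a carbon-nitrogen bond breaks, a carbon-oxygen bond breaks and a carbon-oxygen single bond becomes a double bond; the class of this step holds steps that start from one molecule, taken from two public data sets and computed anew, that share one pattern of such changes with it. Of a structure only the changing bonds, and which of them have an atom in common, decide on membership; 10 non-hydrogen atoms is the largest member's size. The reactant is one molecule built on a three-membered ring of C3, O5 and C9, an oxirane in which O5 bridges the two carbons. Three of the four bonds at C3 run to heteroatoms: the methoxy oxygen, N6 and O5; the fourth runs to C9. N6 carries a methyl group and one hydrogen, and its only bond to the ring is the one to C3. Four bonds take part. N6-C3 breaks and C9-N6 forms: the nitrogen passes from one ring carbon to the other. C9-O5 breaks, and the three-membered ring is lost with it. C3-O5 rises to a double bond. The product `C[NH:6][CH:9](O)[C:3](=[O:5])OC` is an open-chain methyl ester: C3 now bears the carbonyl oxygen O5 and the methoxy group, and C9 bears N6, the hydroxy group and one hydrogen. Geometries from B3LYP-D3(BJ)/def2-SVP; on them electronic energies in the gas phase, barriers from the minimum at the reactant end of the path. Between B3LYP-D3(BJ)/def2-SVP and ωB97M-V/def2-TZVP this step's barrier moves by +4.6 kcal/mol: from 33.1 kcal/mol to 37.7 kcal/mol. Of its class 128 steps are computed alike: for them that move has a median of +1.0 kcal/mol, and eight of ten lie between -1.4 kcal/mol and +4.9 kcal/mol: this step lies inside that span. Here the allowance outweighs the class's median move, +1.0 kcal/mol; for a next step of this class computed alike, add the class's median to its barrier at B3LYP-D3(BJ)/def2-SVP and allow 3.9 kcal/mol either way for the barrier at ωB97M-V/def2-TZVP: in the class itself that held for eight of ten or more of the steps. Taken as it is, this step's barrier at B3LYP-D3(BJ)/def2-SVP misses the one at ωB97M-V/def2-TZVP by 4.6 kcal/mol; with the median added it reads 34.1 kcal/mol and misses by 3.6 kcal/mol: within the allowance. The 128 steps counted include this step.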